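`N#Cc1ccc([N:5]=[N+:7]=[N-:8])cc1.C/[CH:6]=[CH:1]\[N+](=O)[O-]`

One group differs between these two reactions, and nothing else does. The alkene partner carries a nitro group on C1 in the nitro member, `C/[CH:6]=[CH:1]\[N+](=O)[O-]`, and a formyl group on C1 in the formyl member, `C/[CH:6]=[CH:1]\C=O`. The azide is the same in both, `N#Cc1ccc([N:5]=[N+:7]=[N-:8])cc1`. The nitro reaction as drawn is `N#Cc1ccc([N:5]=[N+:7]=[N-:8])cc1.C/[CH:6]=[CH:1]\[N+](=O)[O-]>>C[C@H:6]1[N:5](c2ccc(C#N)cc2)[N:7]=[N:8][C@H:1]1[N+](=O)[O-]`, and the formyl reaction as drawn is `N#Cc1ccc([N:5]=[N+:7]=[N-:8])cc1.C/[CH:6]=[CH:1]\C=O>>C[C@@H:6]1[N:5](c2ccc(C#N)cc2)[N:7]=[N:8][C@@H:1]1C=O`.

Before asking anything, read the drawings. Two bonds form, N5-C6 and N8-C1. C6-C1 drops to a single bond, and N5-N7 drops to a single bond. A five-membered ring closes. The varied group stands on C1, and C1 is an atom that gains a bond, the one to N8. C6, the other carbon of the double bond, carries a methyl group and gains its bond to N5.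

What has to be known? Does exchanging the group on C1 alter the barrier, and in which direction? Does the new bond at C1 take shape any differently from the new bond at C6? Does the exchange alter where the step ends?

The height of a barrier has to come from a calculation, and here unless something else is named, barriers are counted from the separated molecules and given in electronic energy, in the gas phase, at ωB97M-V/def2-TZVP//B3LYP-D3(BJ)/def2-SVP. Set side by side in the calculation, going from the formyl member to the nitro member raises the barrier in electronic energy above the separated molecules at ωB97M-V/def2-TZVP//B3LYP-D3(BJ)/def2-SVP in the gas phase by 1.4 kcal/mol, from 16.8 kcal/mol to 18.2 kcal/mol.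

A sceptic now wants to look at the saddle points behind those two numbers. In both transition states the reacting atoms form a ring of five atoms. The formyl one is s-cis, with the oxygen of the carbonyl group on the same side of its bond to C1 as the double bond C6-C1.

To compare bonds at these points, a measure must be fixed: by bond order is meant the Wiberg bond order in the IAO basis, at B3LYP-D3(BJ)/def2-SVP. The group sits on C1, and the bond to ask about is N8-C1, set against N5-C6. Does either of the two stand in front in either member? N5-C6 and N8-C1 are about equally far along at the transition state of the nitro member, and N5-C6 and N8-C1 are about equally far along at the transition state of the formyl member.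

What happens when the members themselves are set against each other, bond by bond? The two members are about the same in the mean share of their change in bond order that the two forming bonds have made, the share of its change in bond order that N5-C6 has made, the share of its change in bond order that N8-C1 has made and the synchronicity, all at the transition state. And where on the path do these saddle points stand? In the calculation, the transition state is early in both members.

Where does the step end? Each path closes on its ring, `C[C@@H]1[C@H]([N+](=O)[O-])N=NN1c1ccc(C#N)cc1` for the nitro member and `C[C@H]1[C@@H](C=O)N=NN1c1ccc(C#N)cc1` for the formyl member. For these two products, the reaction energy in electronic energy between the separate, relaxed molecules of the two sides at ωB97M-V/def2-TZVP//B3LYP-D3(BJ)/def2-SVP in the gas phase for the formyl member, -28.4 kcal/mol, and that for the nitro member, -28.3 kcal/mol, are about the same.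

One check remains: how far does the effect hang on the method? The barrier in electronic energy above the separated molecules at B3LYP-D3(BJ)/def2-SVP in the gas phase for the nitro member, 12.8 kcal/mol, is higher than that for the formyl member, 11.3 kcal/mol.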